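A glance at `C1CC1[NH2+:7][BH3-:3].C[C:1](C(F)F)=[O:4]>>C1CC1[NH:7][BH2:3].C[C@@H:1](C(F)F)[OH:4]` finds H7 on N7 and H3 on B3 on the left side, and the former H3 on C1 and the former H7 on O4 on the right. As drawn, from left to right, this step is a transfer of two hydrogens from an amine borane to a carbonyl group. Partner A is `[BH3-:3][NH2+:7]C1CC1`, which bears B3, H7, N7 and H3, and partner B is `C[C:1](=[O:4])C(F)F`, which bears C1 and O4. N7 bears a cyclopropyl ring, and C1 bears a methyl and a difluoromethyl group. As drawn, H7-N7 and B3-H3 break, while H7-O4 and H3-C1 form.

The forecaster pictured H3 moving as a hydride to C1 and H7 moving as a proton to O4 in one concerted cyclic arrangement. It reasoned that the difluoromethyl group would make C1 more electrophilic and lower the cost of hydride attack. The methyl group should oppose this slightly. The cyclopropyl group should be roughly neutral for the hydrogens on nitrogen. The forecaster judged the ketone to be an activated one, with a barrier that should lie below that of a plain dialkyl ketone. It reasoned that ordering two molecules into a cyclic arrangement would still exact an entropic price. The forecaster concluded that the free energy barrier would stand above the electronic one. The hydride transfer was expected to run ahead of the proton transfer. The forecaster argued that O4 would become basic enough to accept the proton only once hydride delivery had built charge on it. It therefore expected a strongly stretched B3-H3 and a mildly lengthened H7-N7, and it expected the structure to be central between reactant and product.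

What, then, does the calculation give? Here the level is ωB97M-V/def2-TZVP//B3LYP-D3(BJ)/def2-SVP in the gas phase, energies are told in free energy (low modes after Grimme, 1 M) and a barrier is measured from the separated molecules, save where something else is named. Bond orders are Wiberg bond orders in the IAO basis and charges are IAO charges, at B3LYP-D3(BJ)/def2-SVP. The path runs in one stage, and its transition state carries a single imaginary frequency of 522i cm-1. Along that mode, of the stretching of the four forming and breaking bonds in the imaginary mode, H3-C1 makes up 55%.

How high is the climb? The barrier in free energy (low modes after Grimme, 1 M) above the separated molecules in the gas phase, always with the saddle point and the minima on both sides as optimised at B3LYP-D3(BJ)/def2-SVP, comes to 5.7 kcal/mol at B3LYP-D3(BJ)/def2-SVP, 10.3 kcal/mol at M06-2X/6-311+G(d,p), 11.7 kcal/mol at ωB97X-D/6-311+G(d,p), 12.8 kcal/mol at ωB97X-D/def2-TZVP and 13.0 kcal/mol at ωB97M-V/def2-TZVP. The blind forecast of 26.0 kcal/mol for the barrier in free energy (low modes after Grimme, 1 M) above the separated molecules at ωB97M-V/def2-TZVP//B3LYP-D3(BJ)/def2-SVP in the gas phase came out 13.0 kcal/mol too high. Between the two sides of the step lies a reaction energy of -23.8 kcal/mol between the separate, relaxed molecules of the two sides, in free energy (low modes after Grimme, 1 M) at ωB97M-V/def2-TZVP//B3LYP-D3(BJ)/def2-SVP in the gas phase.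

What does it cost to bend both molecules into the shape of the transition state? The electronic distortion energy of partner A at B3LYP-D3(BJ)/def2-SVP in the gas phase, 16.4 kcal/mol, and that of partner B, 16.5 kcal/mol, are about the same. Against that cost stands an electronic interaction energy of -38.7 kcal/mol between the two distorted partners at the transition state at B3LYP-D3(BJ)/def2-SVP in the gas phase. Which way does charge travel between the partners? The gap from the HOMO of partner A to the LUMO of partner B at B3LYP-D3(BJ)/def2-SVP, 5.9 eV, is smaller than the gap from the HOMO of partner B to the LUMO of partner A at B3LYP-D3(BJ)/def2-SVP, 8.1 eV, and partner A has given up 0.29 e of charge at the transition state.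

The geometry comes next, starting with the bond that loses H7. Partner A begins with H7-N7 at 1.03 Å at the reactant end of the path, and the optimised structure has H7-N7 at 1.11 Å at the transition state. The forecast of 1.10 Å for H7-N7 came out 0.01 Å too short, which counts as a hit. The bond that loses H3 begins with B3-H3 at 1.23 Å at the reactant end of the path, and the calculation continues to B3-H3 at 1.36 Å at the transition state. The forecast of 1.40 Å for B3-H3 came out 0.04 Å too long, which counts as a hit. The bonds being made appear in the optimised structure with H7-O4 at 1.45 Å and H3-C1 at 1.40 Å. Their final values are H7-O4 at 0.97 Å at the product end of the path and H3-C1 at 1.11 Å.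

How far has each bond come at that point? The bond order of H7-N7 at the transition state, 0.65, is larger than that of B3-H3, 0.52, and the bond order of H7-O4 at the transition state, 0.23, is smaller than that of H3-C1, 0.40. The two remaining bonds of the ring of atoms carry a C1-O4 bond order of 1.39 at the transition state and a B3-N7 bond order of 0.88. H7-O4 and H7-N7 are about equally far along at the transition state, and B3-H3 and H3-C1 are about equally far along at the transition state. At the transition state, H7-N7 is less advanced than B3-H3. The four forming and breaking bonds have made 35% of their change in bond order on average at the transition state. The blind forecast that the transition state would be central does not hold: this is an early transition state.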